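`C(CCC)c1[c:8]([O-:7])c2c(n(-c3ccccc3)c1=O)ncc(OC)c2.[CH3:2][Cl:3]`

Two bonds are at stake in this step, O7-C2 and C2-Cl3, and here they are as drawn: `C(CCC)c1[c:8]([O-:7])c2c(n(-c3ccccc3)c1=O)ncc(OC)c2.[CH3:2][Cl:3]>>c1c(-n2c3c(cc(cn3)OC)[c:8](c(c2=O)CCCC)[O:7][CH3:2])cccc1.[Cl-:3]`. O7-C2 forms and C2-Cl3 breaks. The change drawn is an SN2 attack on an alkyl halide by an aryloxide.

Now read the structures with me. What sits on the reacting atoms? O7 carries the formal negative charge in the reactant, and it is bonded to C8. That ring carbon has two carbon neighbours: the one bearing the butyl chain and a ring-fusion carbon. Call this anion the substrate. The other partner is the chloromethane, and its C2 is a methyl carbon, with three hydrogens and Cl3 on it. The substrate also has a carbonyl oxygen, a phenyl group on nitrogen and a methoxy group, and none of these is bonded to O7 or C8. In the product, O7 carries the methyl group, and Cl3 is a chloride ion with the negative charge.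

So what do you want to know? How close do O7 and C2 come at the saddle point, and how long is C2-Cl3 there? Do the three atoms line up? Which partner gives electrons? And how high does the barrier lie?

Take the lengths. In the reactant the optimised structure has C2-Cl3 at 1.80 Å at the start of the path, and in the product the computation finds O7-C2 of length 1.44 Å at the end of the path. Between those two pictures stands the transition state, with 1.93 Å for O7-C2 and 2.32 Å for C2-Cl3 at the saddle point. Do O7, C2 and Cl3 line up? The saddle point shows an angle O7-C2-Cl3 of 177° in the transition state.

A note on terms: the charges and the Wiberg bond orders were computed with GFN2-xTB. How far has each bond changed at the transition state? The computed values are a bond order of 0.44 for O7-C2 at the transition state and a bond order of 0.43 for C2-Cl3. What about the bond from the ring to the oxygen? For that one, the calculation gives a bond order of 1.30 for C8-O7.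

Which partner gives electrons, then? The substrate has given up charge at the saddle point, and the chloromethane has taken up charge at the transition state.

Now you can ask how high the barrier is. Behind the coordinates and energies stands OrbMol v2, which is a neural network potential. Here is the convention: barriers count from the partners' complex, as gas-phase free energy (298 K, 1 atm, low modes after Grimme), if nothing else is said. For this step, the calculation arrives at a barrier of 22.4 kcal/mol. The path was traced from one initial conformer. The potential approximates ωB97M-V in def2-TZVPD.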